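`COC(=O)[CH:6]=[N+:4]=[N-:3].FC(F)[C:5]#[CH:1]>>COC(=O)[C@@H:6]1[N:4]=[N:3][C:5](C(F)F)=[CH:1]1`

`COC(=O)[CH:6]=[N+:4]=[N-:3].c1coc([C:5]#[CH:1])n1>>COC(=O)[C@H:6]1[N:4]=[N:3][C:5](c2ncco2)=[CH:1]1`

The two reactions shown share their class: either one, taken from left to right as drawn, is a 1,3-dipolar cycloaddition of a diazo compound to an alkyne.

The single change between the two structures is the group on C5: a difluoromethyl group in the difluoromethyl member, an oxazol-2-yl group in the oxazol-2-yl member. On the left-hand side of each reaction stand two separate molecules. One is the diazo ester, the same in both members, with the ester group on C6, a chain running from C6 through N4 to N3, a positive formal charge on N4 and a negative one on N3. The other is a terminal alkyne, with C5 triply bonded to C1 and a hydrogen on C1. On the right-hand side stands one molecule, with a ring of five atoms: C6, N4, N3, C5 and C1. Two bonds form, C6-C1 and N3-C5. C6-N4 drops to a single bond, and C1-C5 drops to a double bond. The two formal charges are gone from the right-hand side. The changed group stands on C5 on both sides, directly on an atom whose bonds change. The carbon of the difluoromethyl group is bonded to C5, and so is the ring carbon of the oxazol-2-yl group that lies between its oxygen and its nitrogen.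

One definition serves both members: right-hand side less left-hand side, taken between the separate, relaxed molecules of the two sides; reaction energies are ranked with their signs, the more negative being the lower, and not ranked at 1.0 kcal/mol or less apart; the level B3LYP-D3(BJ)/def2-SVP and the gas phase are common to the four reaction energies; structures are not part of the comparison: reactants and products are those of B3LYP-D3(BJ)/def2-SVP, and so are the harmonic frequencies; free energy is meant at 298.15 K, with each molecule as an ideal gas at 1 atm; both reactions join two molecules into one; the entropy lost with the free motion of two molecules enters only the free energy, with a plus sign.

In electronic energy, -48.5 kcal/mol is computed as the reaction energy of the difluoromethyl member, -47.4 kcal/mol as that of the oxazol-2-yl member: the difluoromethyl member is lower in reaction energy by 1.1 kcal/mol.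

The difluoromethyl member has a reaction energy of -31.6 kcal/mol in free energy, the oxazol-2-yl member one of -30.4 kcal/mol: a difference of 1.2 kcal/mol, and the difluoromethyl member lies lower.

The oxazol-2-yl member's reaction energy less the difluoromethyl member's equals the energy of an exchange on paper, in which the oxazol-2-yl member's reaction runs forwards and the difluoromethyl member's backwards.

On going from electronic energy to free energy the reaction energy of the difluoromethyl member shifts by +16.9 kcal/mol, the one of the oxazol-2-yl member by +17.0 kcal/mol; the difference between the two changes by 0.1 kcal/mol, from +1.1 kcal/mol to +1.2 kcal/mol.

The count for this class covers 329 pairs built from 315 reactions: this change of the kind of energy shifts a reaction energy by 17.5 kcal/mol and the difference within a pair by 0.5 kcal/mol, median sizes; in eight pairs out of ten the difference changes by at most 1.3 kcal/mol; a lower member is named in electronic energy in 261 pairs; in free energy that member stays lower in 231, gives way in none, and the call is too close in 30; this pair is part of that count.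

For one more pair from the class, no correction is applied: the difference in electronic energy is taken over in free energy, and eight times out of ten that misses by 1.3 kcal/mol or less; the ranking is kept in 231 of 261 ranked pairs; single reaction energies are shifted at least twice as much, 17.5 kcal/mol against 0.5 kcal/mol in the median; the accuracy of the harmonic treatment is not what these counts test.

This pair's own difference changes by 0.1 kcal/mol between the two settings, within the rule's 1.3 kcal/mol; and the difluoromethyl member keeps the lower reaction energy from electronic energy to free energy.

How often such an estimate holds was counted on some computed cases of the class; for further cases it may hold less often.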